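The question is how high the barrier of the step `CC(C)CC[S:4]C.C=C[CH2:9][Br:6]>>C=C[CH2:9][S@@+:4](C)CCC(C)C.[Br-:6]` is, and in what kind of energy and from what starting point that height is counted.

S4-C9 forms and C9-Br6 breaks. These are the only two bonds that change, and both sit at C9. In the drawn reactants S4 is a neutral sulfur holding a methyl group and an isopentyl group, and C9 is a methylene group between the vinyl group and Br6. In the drawn products S4 holds three carbon groups and a formal positive charge, while Br6 stands alone as bromide with a formal negative charge. The step drawn here, read from left to right, is a bimolecular alkylation of a sulfide by an alkyl halide to a sulfonium salt.

One saddle point connects these two ends, yet several numbers can be quoted for it. Two questions stay open. Which kind of energy is meant? From which starting point is the count made?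

To fix a reference, the level is ωB97M-V/def2-TZVP//B3LYP-D3(BJ)/ma-def2-SVP (with p functions on hydrogen) in a conductor-like polarizable continuum model of acetonitrile and the energies are given in electronic energy, unless something else is named; a barrier is counted from the separated molecules; the geometries were optimised in that medium too. On that convention the calculation gives the step a 14.2 kcal/mol barrier in electronic energy above the separated molecules at ωB97M-V/def2-TZVP//B3LYP-D3(BJ)/ma-def2-SVP (with p functions on hydrogen) in a conductor-like polarizable continuum model of acetonitrile.

What becomes of that number once zero-point motion is counted? Zero-point energy brings a 14.3 kcal/mol barrier in electronic energy with zero-point energy above the separated molecules at ωB97M-V/def2-TZVP//B3LYP-D3(BJ)/ma-def2-SVP (with p functions on hydrogen) in a conductor-like polarizable continuum model of acetonitrile. And with enthalpy? The step then shows a 14.7 kcal/mol barrier in enthalpy above the separated molecules at ωB97M-V/def2-TZVP//B3LYP-D3(BJ)/ma-def2-SVP (with p functions on hydrogen) in a conductor-like polarizable continuum model of acetonitrile. The next kind is free energy, and with harmonic vibrations the calculation has a 24.6 kcal/mol barrier in free energy (harmonic, 1 atm) above the separated molecules at ωB97M-V/def2-TZVP//B3LYP-D3(BJ)/ma-def2-SVP (with p functions on hydrogen) in a conductor-like polarizable continuum model of acetonitrile. How do the low modes count? Handled after Grimme, they give a 26.3 kcal/mol barrier in free energy (low modes after Grimme, 1 atm) above the separated molecules at ωB97M-V/def2-TZVP//B3LYP-D3(BJ)/ma-def2-SVP (with p functions on hydrogen) in a conductor-like polarizable continuum model of acetonitrile.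

One term remains. The standard state of a free energy for dissolved molecules is the pressure or concentration chosen as the reference for every species. With the reference set on concentration, the harmonic treatment arrives at a 22.7 kcal/mol barrier in free energy (harmonic, 1 M) above the separated molecules at ωB97M-V/def2-TZVP//B3LYP-D3(BJ)/ma-def2-SVP (with p functions on hydrogen) in a conductor-like polarizable continuum model of acetonitrile. The treatment after Grimme, on that same reference, arrives at a 24.4 kcal/mol barrier in free energy (low modes after Grimme, 1 M) above the separated molecules at ωB97M-V/def2-TZVP//B3LYP-D3(BJ)/ma-def2-SVP (with p functions on hydrogen) in a conductor-like polarizable continuum model of acetonitrile.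

Now the second question. The count can begin at the separated molecules or at the complex they form at the reactant end of the path. How far apart do these two zeros lie? Counted from the complex of the two partners the barrier in electronic energy at B3LYP-D3(BJ)/ma-def2-SVP (with p functions on hydrogen) in a conductor-like polarizable continuum model of acetonitrile is 3.1 kcal/mol higher than counted from the separated molecules. The depth of the complex is no sharp number here: in a double-zeta basis close partners borrow each other's basis functions, and that lowers both the complex and the transition state by a few kcal/mol against the separated molecules. Now the complex serves as the zero for each kind in turn.

The step has a 16.7 kcal/mol barrier in electronic energy above the complex of the two partners at ωB97M-V/def2-TZVP//B3LYP-D3(BJ)/ma-def2-SVP (with p functions on hydrogen) in a conductor-like polarizable continuum model of acetonitrile. Enthalpy on this count comes to a 16.0 kcal/mol barrier in enthalpy above the complex of the two partners at ωB97M-V/def2-TZVP//B3LYP-D3(BJ)/ma-def2-SVP (with p functions on hydrogen) in a conductor-like polarizable continuum model of acetonitrile. The harmonic treatment, with its reference on concentration, comes to an 18.5 kcal/mol barrier in free energy (harmonic, 1 M) above the complex of the two partners at ωB97M-V/def2-TZVP//B3LYP-D3(BJ)/ma-def2-SVP (with p functions on hydrogen) in a conductor-like polarizable continuum model of acetonitrile. The treatment after Grimme comes to a 17.3 kcal/mol barrier in free energy (low modes after Grimme, 1 M) above the complex of the two partners at ωB97M-V/def2-TZVP//B3LYP-D3(BJ)/ma-def2-SVP (with p functions on hydrogen) in a conductor-like polarizable continuum model of acetonitrile.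

Where does the step lead? The calculation finds a -12.5 kcal/mol reaction energy in electronic energy between the minima at the two ends of the path at ωB97M-V/def2-TZVP//B3LYP-D3(BJ)/ma-def2-SVP (with p functions on hydrogen) in a conductor-like polarizable continuum model of acetonitrile. The step also has a -12.3 kcal/mol reaction energy in electronic energy between the minima at the two ends of the path at B3LYP-D3(BJ)/ma-def2-SVP (with p functions on hydrogen) in a conductor-like polarizable continuum model of acetonitrile.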